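What changes between the two sides of this step, and what sits on the atoms that react?

Start with the drawing, where the reacting atoms carry their labels: `O=c1o[cH:5][cH:1][cH:4][cH:8]1.O=C[C:2](Br)=[CH2:7]>>O=C[C@@:2]1(Br)[C@@H:5]2OC(=O)[C@@H:8]([CH:4]=[CH:1]2)[CH2:7]1`. The step drawn here, read from left to right, is a Diels-Alder reaction of a 2-pyrone with an alkene.

Take the groups at those atoms one partner at a time. The pyrone `O=c1[cH:8][cH:4][cH:1][cH:5]o1` is a six-membered ring made up of a carbonyl carbon, a ring oxygen, C5, C1, C4 and C8. C5 carries one hydrogen and is bonded to the ring oxygen; C8 carries one hydrogen and is bonded to the carbonyl carbon. In the alkene `[CH2:7]=[C:2](Br)C=O`, C2 carries a bromine and an aldehyde group, and C7 is a methylene end.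

The product `O=C[C@:2]1(Br)[CH2:7][C@@H:8]2[CH:4]=[CH:1][C@H:5]1OC2=O` is a bridged bicycle. Two bonds form between the partners, C8-C7 and C5-C2, and no bond breaks. C7-C2 drops to a single bond, as do C1-C5 and C8-C4, and C4-C1 rises to a double bond. C5 and C8 are the bridgeheads, linked by three bridges: C1 and C4; the ring oxygen and the carbonyl carbon; C2 and C7. C2 is bonded to the bromine, the aldehyde carbon, C5 and C7.

The energies are electronic, in the gas phase; one set of geometries, optimised at B3LYP-D3(BJ)/def2-SVP, serves both levels; by reaction energy is meant the difference between the separate, relaxed molecules of the two sides. This step's reaction energy reads -14.1 kcal/mol at B3LYP/def2-SVP and -24.1 kcal/mol at B3LYP-D3(BJ)/def2-SVP; that is a shift of -10.0 kcal/mol. Among the 317 steps counted for this class, the shift has a median of -10.4 kcal/mol, eight of ten from -12.2 kcal/mol to -8.8 kcal/mol; this step, one of those counted, lies inside that span. With a further step of this class in hand, its reaction energy at B3LYP/def2-SVP less 10.4 kcal/mol stands for the one at B3LYP-D3(BJ)/def2-SVP, give or take 1.8 kcal/mol, as far as that span reaches from the median; the margin tells how well the one level can stand in for the other in this class, not how accurate either is. Applied to this step, the rule turns -14.1 kcal/mol into -24.5 kcal/mol (less 10.4 kcal/mol); the calculation at B3LYP-D3(BJ)/def2-SVP has -24.1 kcal/mol, a gap of 0.4 kcal/mol, inside the margin.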